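`CC(C)(C)O[C:3](=[CH2:8])[CH2:4][Se@@:9](C)=[O:1]>>CC(C)(C)O[C:3]([CH2:8][O:1][Se:9]C)=[CH2:4]`

`CC(C)C[C:3](=[CH2:8])[CH2:4][Se@:9](C)=[O:1]>>CC(C)C[C:3]([CH2:8][O:1][Se:9]C)=[CH2:4]`

Taken from left to right as drawn, each of the two reactions is a [2,3]-sigmatropic rearrangement of an allylic sulfoxide or selenoxide (the Mislow-Evans type).

The tert-butoxy member and the isobutyl member share one reacting frame. On the left-hand side of each stands an allylic selenoxide: the end methylene C8 is double-bonded to C3, C3 is joined to the methylene C4, and C4 is joined to Se9, which carries a methyl group and the doubly bonded oxygen O1. On the right-hand side of each stands an isomer of that molecule, with selenium bound to oxygen and that oxygen bound to carbon. The new bond on the right-hand side is C8-O1, and C4-Se9 is gone. C3-C4 rises to a double bond, which makes C4 the end methylene. C8-C3 drops to a single bond, and so does Se9-O1. The one group changed is the group on C3: a tert-butoxy group, attached through its oxygen, in the tert-butoxy member, and an isobutyl group, attached through its methylene carbon, in the isobutyl member. On each side of each reaction this group sits on C3, an atom whose two carbon-carbon bonds change, and next to C4 and C8, the carbon ends of the bond that breaks and the bond that forms.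

Structures are not part of the comparison: reactants and products are the gas-phase ones in both media; reaction energies are ranked with their signs, the more negative being the lower, and not ranked at 1.0 kcal/mol or less apart; the level B3LYP-D3(BJ)/def2-SVP and electronic energy are common to the four reaction energies; right-hand side less left-hand side, taken between the reactant and the product, each at its lowest located minimum: that is either member's reaction energy.

The tert-butoxy member has a reaction energy of -16.8 kcal/mol in the gas phase, the isobutyl member one of -18.0 kcal/mol; the difference comes to 1.2 kcal/mol, and the lower value belongs to the isobutyl member.

In a conductor-like polarizable continuum model of toluene the reaction energy of the tert-butoxy member is -14.4 kcal/mol and that of the isobutyl member -15.2 kcal/mol, 0.8 kcal/mol from each other: no lower member is named.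

Subtracting the tert-butoxy member's reaction energy from the isobutyl member's gives the energy of a formal exchange: the isobutyl member's reaction forwards, the tert-butoxy member's backwards.

The shifts from the gas phase to the conductor-like model of toluene are +2.4 kcal/mol (the tert-butoxy member) and +2.8 kcal/mol (the isobutyl member); with its sign, the difference is -1.2 kcal/mol before and -0.8 kcal/mol after the change, 0.4 kcal/mol apart.

The count for this class covers 66 pairs built from 59 reactions: the median sizes are 2.4 kcal/mol for the shift of a reaction energy and 0.2 kcal/mol for the change of a difference; in eight pairs out of ten the change stays at 0.5 kcal/mol or less; for the 39 pairs that can be ranked in the gas phase, the ranking in the conductor-like model of toluene is the same in 29, reversed in none and too close to call in 10; the pairs counted for the class include this pair.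

If a further pair from the class is to be judged, the difference in the gas phase serves as the estimate in the conductor-like model of toluene, to within 0.5 kcal/mol eight times out of ten; the lower member stays the lower in 29 of 39 pairs that can be ranked; single reaction energies are shifted at least twice as much, 2.4 kcal/mol against 0.2 kcal/mol in the median; the 0.5 kcal/mol reflects how the differences scatter, not how accurate the continuum model is.

Carried over unchanged, this pair's difference would be off by 0.4 kcal/mol, within the 0.5 kcal/mol allowed; the ranking that can be given in the gas phase, with the isobutyl member lower, is too close to call in the conductor-like model of toluene.

How often such an estimate holds was counted on some computed cases of the class; for further cases it may hold less often.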